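Take a look at what the forecaster had in front of it, structures and nothing else: `C(=O)(c1cc(O)c(cc1)Br)Nc1c(NC(=O)[c:3]2[cH:1][c:2]([c:8]([cH:12][cH:6]2)Br)[O:7][CH2:11][CH:13]=[CH2:10])cc(cc1)Cl>>c1(C(=O)Nc2ccc(Cl)cc2NC([C:3]2=[CH:6][CH:12]=[C:8](Br)[C:2](=[O:7])[C@H:1]2[CH2:10][CH:13]=[CH2:11])=O)ccc(c(c1)O)Br`. What would you think of first? The forecaster thought of the ring bearing O7: at the saddle point it should largely lose its benzene character. The forecaster reasoned that this loss would raise the barrier.

In kind, the step is a Claisen rearrangement of an allyl aryl ether.

Now read the drawing with me. In the reactant, O7 links the ring carbon C2 to the allyl group through C11, and C10 is the terminal carbon of that group. C1 is a ring carbon bonded to C2 and to C3, and C3 carries the amide carbonyl. C8, on the other side of C2, carries a bromine. Which bonds change? C10-C1 forms and C11-O7 breaks. C10-C13 turns into a single bond, and C13-C11 becomes a double bond. O7-C2 becomes a double bond as well, so the product is a ketone at C2, and C1 bears a hydrogen and the allyl group. In the ring, C3-C6 becomes double and C6-C12 becomes a single bond.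

What else would bear on the barrier? The forecaster reasoned that a slightly polarised transition state would get no stabilisation in the gas phase. The forecaster expected the amide carbonyl at C3 to conjugate with the new dienone system and to lower the barrier slightly. It expected the bromine on C8 to lower it a little further by weakening the ether linkage electronically. The remote anilide part should act as a spectator.

And the transition state? The forecaster expected bond breaking to outrun bond making. It expected C11-O7 to be clearly stretched from its normal length. It reasoned that C10-C1 would be the longer of the two, since the ring should resist attack.

Now for the calculation. The source of structures and energies is the neural network potential OrbMol v2. Gas-phase electronic energy is meant, measured from the minimum at the start of the path.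

How high is the climb? It comes out as a 36.9 kcal/mol barrier. The blind forecast of 36.0 kcal/mol for the barrier was 0.9 kcal/mol too low. For the product side, the calculation finds a reaction energy of 8.4 kcal/mol, from one end of the path to the other. The barrier is that of one starting conformer.

What does the saddle point look like? Bond orders are Wiberg's, taken from GFN2-xTB. Around the ring carbons next to O7, the transition state has C2-C1 with a bond order of 1.19 at the saddle, C1-C3 with a bond order of 1.22 and C2-C8 with a bond order of 1.15. On the far side of the ring it shows C3-C6 with a bond order of 1.53 and C6-C12 with a bond order of 1.29. The oxygen and the allyl chain come with O7-C2 with a bond order of 1.46, C13-C11 with a bond order of 1.49 and C10-C13 with a bond order of 1.45. For the two bonds that form and break, the same structure has C10-C1 with a bond order of 0.37 and C11-O7 with a bond order of 0.31.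

What about the lengths of those two? The reactant has a C11-O7 separation of 1.44 Å at the path's start, and the optimised saddle point has C11-O7 at 2.07 Å at the transition state. The forecast of 2.20 Å for C11-O7 lay 0.13 Å too long.

And the new bond? The product has C10-C1 at 1.56 Å at the product end of the path, and the saddle point has C10-C1 at 2.15 Å in the transition state. The guess of 2.35 Å for C10-C1 lay 0.20 Å too long. The potential was trained to match ωB97M-V with def2-TZVPD. A shift fitted to DFT on similar steps lowered the energy of the saddle point by three tenths of a kcal/mol.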